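`Nc1nc(N)c2c(cccc2n1)O[CH2:1][C@@H:2]1[N:8]([CH3:5])[CH2:7][CH2:6][CH2:3][CH2:4]1`

Next to the moving part sit the methyl C5 on N8 and the methylene C1 on C2, which runs through an ether oxygen to a diaminoquinazoline, a fused pair of six-membered rings carrying its amino groups.

`Nc1nc(N)c2c(cccc2n1)O[CH2:1][C@@H:2]1[N:8]([CH3:5])[CH2:7][CH2:6][CH2:3][CH2:4]1`

No bond forms or breaks along the way, and start and end are drawn alike. The moving part is the six-membered ring C7-C6-C3-C4-C2-N8, with N8 bonded back to C7. The step is a piperidine ring passing out of its chair. In the chair, C1 on C2 is equatorial and C5 on N8 is axial. A neural network potential named OrbMol v2 gave both geometries and energies. The path starts from this chair, which need not be the lower one.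

The forecaster began with the methyl C5 on N8, judged it poorly placed in this chair, pressed against hydrogens on C4 and C6 and gauche to the arm C1, and took the starting form to sit above the all-equatorial chair. It reasoned that part of this burden would lift once the ring twisted, as the methyl swung into a more open position. It then took the plain saturated six-membered ring as its yardstick for both the climb and the twist-boat, and trimmed both, thinking the nitrogen softer to twist than a carbon and counting the relief at the methyl. Against this it set a small penalty, as the aryloxymethyl arm on C2 would have to pass eclipsed with the methyl if the twisting ran through the C2-N8 bond. The arm was otherwise judged remote and flexible, and the amino groups were taken as spectators. On balance it settled on a barrier a little under that of the parent ring and a twist-boat somewhat above the start.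

Now to the calculation. From the chair the ring moves to a twist-boat. Energies are gas-phase electronic energy, counted from the starting form. The path climbs to a saddle point 9.5 kcal/mol above the start. The path began from a single initial conformer. For the barrier the guess, 9.5 kcal/mol, equals what was computed. The second minimum sits 6.0 kcal/mol above the first. The guess for the end minus the start, 4.0 kcal/mol, lay 2.0 kcal/mol too low. The twist-boat keeps a return barrier of 3.5 kcal/mol.

To follow the shape, take the ring as a whole first. The total pucker of the ring moves from 0.56 Å through 0.55 Å in the transition structure to 0.75 Å. Then look at N8, which carries the methyl C5 and joins C2 to C7. The total of the bond angles around N8 reads 336° at the saddle, against about 335° in the chair and about 340° in the twist-boat. A word on where these values come from, for anyone planning around them. The potential imitates ωB97M-V in def2-TZVPD. Keep the frame of this note in view when you work with this ring, its methyl on N8 and its arm on C2. Other ways out of this chair, and the other chair, were not computed.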